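Student: Which bonds change in `C/[N:2]=[CH:3]/[O:4][C:1](=O)C1OCCO1>>C[N:2]([CH:3]=[O:4])[C:1](=O)C1OCCO1`, and how high is the barrier?

Tutor: N2-C1 has to be made and O4-C1 has to be broken. As drawn, from left to right, this step is a Mumm rearrangement. Take the reactant as drawn. N2 bears a methyl group and stands in a double bond to C3. C3 bears one hydrogen and O4. O4 is the bridge between C3 and C1, and C1 is a carbonyl carbon whose other substituent is a five-membered ring holding two oxygens, attached through the ring carbon between those oxygens. The three atoms N2, C3 and O4 form a chain, and C1 is bonded at its oxygen end. In the same step C3-N2 drops to a single bond and C3-O4 rises to a double bond. In the product N2 bears the methyl group, C3 and C1, and C3 is a formyl carbon, with its hydrogen and a double bond to O4.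

Measured from the reactant at its lowest located minimum, the two barriers share one level, B3LYP-D3(BJ)/def2-SVP in the gas phase, which also gave geometries and harmonic frequencies; in this class one molecule passes through the saddle point. Zero-point energy is what a molecule's vibrations keep at absolute zero; a barrier takes in its change from starting point to saddle point. This step has an electronic barrier of 17.0 kcal/mol; with zero-point energy it stands at 16.3 kcal/mol: a correction of -0.7 kcal/mol. With 155 of the class's steps counted the median correction is -0.8 kcal/mol; four in five range from -1.1 kcal/mol to -0.6 kcal/mol; the step told here lies inside that range. The rule to carry over: electronic barrier less 0.8 kcal/mol gives the barrier with zero-point energy, within 0.3 kcal/mol for at least four in five counted steps. Tried on this step: 17.0 kcal/mol with 0.8 kcal/mol taken off comes to 16.2 kcal/mol; the calculation gives 16.3 kcal/mol: 0.1 kcal/mol off, inside the margin.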